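We write `[CH:3]#[N+:8][NH-:1].C/[CH:7]=[CH:9]/C1OCCO1>>C[C@H:7]1[CH:3]=[N:8][NH:1][C@@H:9]1C1OCCO1` on the board and read the bonds off it: C3-C7 forms and N1-C9 forms. Then C7-C9 drops to a single bond, and C3-N8, drawn triple on the left, is drawn double on the right. All the atoms of the two molecules stay in the product.

Now we draw the second line underneath: `[CH:3]#[N+:8][NH-:1].C/[CH:7]=[CH:9]/C1OCCO1>>C[C@@H:7]1[NH:1][N:8]=[CH:3][C@H:9]1C1OCCO1`. The same two molecules meet, and here C3-C9 forms and N1-C7 forms. Again C9-C7 drops to a single bond, and C3-N8 goes from triple as drawn to double as drawn.

Let us look at what the two alkene carbons carry. In `C/[CH:7]=[CH:9]/C1OCCO1`, C7 carries the methyl group and C9 carries the five-membered ring with its two oxygens. That is the whole fork: in path 1, C3 joins the methyl-bearing carbon and N1 joins C9, and in path 2 the pairings swap. Each product, `C[C@H:7]1[CH:3]=[N:8][NH:1][C@@H:9]1C1OCCO1` and `C[C@@H:7]1[NH:1][N:8]=[CH:3][C@H:9]1C1OCCO1`, holds a new five-membered ring made of C3, N8, N1, C7 and C9. In `C[C@H:7]1[CH:3]=[N:8][NH:1][C@@H:9]1C1OCCO1` the methyl-bearing carbon is bonded to C3, and in `C[C@@H:7]1[NH:1][N:8]=[CH:3][C@H:9]1C1OCCO1` it is bonded to N1.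

Three things stay open for us. How far has each new bond come at its saddle point? How high is each barrier? And what sets the two transition states apart, if anything does?

We take path 1 and go to its saddle point, where the reacting atoms form a ring of five atoms and the calculation has C3-C7 at 2.32 Å and N1-C9 at 2.36 Å at the transition state of path 1. How much of each new bond is there at that point? Bond orders are Wiberg bond orders in the IAO basis, at B3LYP-D3(BJ)/def2-SVP. On that measure, C3-C7 has covered 28% of the way to its product bond order at the transition state of path 1, and N1-C9 has covered 24% of the way to its product bond order. Set side by side, C3-C7 and N1-C9 are about equally far along at the transition state of path 1.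

We move across to path 2, whose optimised saddle point also has a ring of five reacting atoms, with C3-C9 at 2.30 Å and N1-C7 at 2.43 Å at the transition state of path 2. Here C3-C9 has covered 26% of the way to its product bond order, and N1-C7 has covered 22% of the way to its product bond order. Where do the two saddle points stand along their paths? The transition state is early in both paths.

Now we need energies, and we fix the convention once: unless something else is named, an energy here is an electronic energy at ωB97M-V/def2-TZVP on geometries from B3LYP-D3(BJ)/def2-SVP in the gas phase and a barrier is counted from the separated molecules. How high are the two barriers? Going from path 1 to path 2 lowers the barrier in electronic energy above the separated molecules at ωB97M-V/def2-TZVP//B3LYP-D3(BJ)/def2-SVP in the gas phase by 1.2 kcal/mol, from 7.8 kcal/mol to 6.6 kcal/mol. We write the verdict beside those two numbers: path 2 is favoured over path 1, of the paths computed.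

What about the other end of each line, the products? The reaction energy in electronic energy between the separate, relaxed molecules of the two sides at ωB97M-V/def2-TZVP//B3LYP-D3(BJ)/def2-SVP in the gas phase on path 1, -70.0 kcal/mol, and that on path 2, -70.0 kcal/mol, are about the same. We write one last pair of numbers on the board: the barrier in electronic energy above the separated molecules at B3LYP-D3(BJ)/def2-SVP in the gas phase on path 1, 4.0 kcal/mol, and that on path 2, 3.6 kcal/mol, are about the same.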